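The reactant `CO[C:7](=[O:6])[N-:9][N+:3]#[C:8]c1ccccc1F` carries an ortho-fluorophenyl group on C8 and a methoxycarbonyl group on N9; the product of the step is `CO[c:7]1[o:6][c:8](-c2ccccc2F)[n:3][n:9]1`. The step drawn here, read from left to right, is a ring closure of an N-acyl nitrile imine to a 1,3,4-oxadiazole. The ring closes through the carbonyl oxygen of the alkoxycarbonyl group on nitrogen, not through that group's alkoxy oxygen. In the reactant the atoms C8, N3, N9, C7 and O6 make up an open chain, with C8 at one end and the carbonyl oxygen O6 at the other. The formal negative charge stands on N9, the atom that carries the carbonyl group, and the formal positive charge on N3, the atom joined to C8 by a triple bond. The product has no formal charge on any atom. It contains a five-membered ring of one oxygen, two nitrogens and two carbons. The new bond on the product side is C8-O6, which joins the two ends of the chain. No bond of the reactant is gone in the drawing. O6 has one bonded neighbour on the left and two on the right, and C8 has two on the left and three on the right. In a drawing of the product with localised bonds, C7-O6 drops to a single bond, N9-C7 rises to a double bond and C8-N3 drops to a double bond. The class is one in which one molecule becomes another; both reaction energies are taken between the reactant and the product, each at its lowest located minimum, the reactant side's energy being taken off the product side's; the level is B3LYP-D3(BJ)/def2-SVP in the gas phase, for geometries and harmonic frequencies too; 298.15 K, every species an ideal gas at 1 atm. This step's reaction energy is -20.6 kcal/mol in electronic energy and -17.1 kcal/mol in free energy: a correction of +3.5 kcal/mol. The correction splits into +0.6 kcal/mol from zero-point energy and thermal enthalpy and +2.9 kcal/mol from the entropy term. Over 14,077 computed steps of every class in which one molecule becomes another (up to 26 non-hydrogen atoms), the middle one of the corrections is 0.0 kcal/mol; four in five stay between -1.7 kcal/mol and +2.8 kcal/mol; for a step whose class is not counted, that gives: the electronic reaction energy as it stands, margin 2.8 kcal/mol. Set apart as this class, 134 counted steps show a median correction of +3.7 kcal/mol, with +3.3 kcal/mol to +4.4 kcal/mol for four in five; this step lies inside that range. The reaction energy in free energy of a further step of this class is estimated by its electronic reaction energy plus 3.7 kcal/mol, the margin being 0.7 kcal/mol, as far as that range reaches from the median; the margins told here describe the correction's spread, not the reaction energy's accuracy. Worked on this step, the rule by the count of molecules keeps -20.6 kcal/mol; computed: -17.1 kcal/mol; 3.5 kcal/mol apart, outside the count's margin of 2.8 kcal/mol. With the class's median instead, -20.6 kcal/mol plus 3.7 kcal/mol makes -16.9 kcal/mol, 0.2 kcal/mol away from the computed -17.1 kcal/mol, inside the class's margin of 0.7 kcal/mol; the nearer estimate is the class's. This step's electronic reaction energy is better taken from ωB97M-V/def2-TZVP, which on the same geometries gives -29.6 kcal/mol.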